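`O=[N+]([O-])c1cccc([C:8]([CH:3]=[CH2:5])=[N+:7]=[N-:9])c1`

Three groups sit on C8 in the reaction as drawn, `O=[N+]([O-])c1cccc([C:8]([CH:3]=[CH2:5])=[N+:7]=[N-:9])c1>>O=[N+]([O-])c1cccc([C:8]2=[CH:3][CH2:5][N:9]=[N:7]2)c1`: the diazo group, through N7; the vinyl group, through C3; and a phenyl ring that bears a nitro group meta to C8. As drawn, from left to right, this step is a 1,5-electrocyclisation of a vinyldiazo compound to a 3H-pyrazole. In the reactant the diazo group is a chain of two nitrogens: N7, bound to C8, bears a formal positive charge, and N9, the terminal atom, bears a formal negative charge. N9 has N7 as its one neighbour. The vinyl group consists of C3, which bears one hydrogen, and C5, a methylene end with two hydrogens. C3 and C5 are joined by a double bond, and C3 is joined to C8 by a single bond. Counted from C5 through C3, C8 and N7 to N9, the chain has five atoms, with a hydrogen-bearing carbon at one end and a bare nitrogen at the other. The phenyl ring stands on C8, the middle atom of that chain, and it is the one group on the chain beyond hydrogen. C5-N9 forms, and this new bond joins the two ends of the chain. C3-C8 rises to a double bond. C5-C3 drops to a single bond, and so does C8-N7. N7 and N9 are joined by a double bond as drawn on both sides. The product holds a new five-membered ring of C8, C3, C5, N9 and N7, with both ring nitrogens formally neutral; C5 is now a ring methylene bound to N9, and C8 bears the phenyl ring with its nitro group. Counted from the reactant at its lowest located minimum: electronic energies, gas phase, geometries from B3LYP-D3(BJ)/def2-SVP throughout. The barrier of this step: 23.9 kcal/mol at B3LYP-D3(BJ)/def2-SVP; 24.6 kcal/mol at ωB97M-V/def2-TZVP; the move, +0.7 kcal/mol. Of its class 54 steps are computed alike: for them that move has a median of +0.5 kcal/mol, and eight of ten lie between -0.5 kcal/mol and +1.0 kcal/mol: this step lies inside that span. Between B3LYP-D3(BJ)/def2-SVP and ωB97M-V/def2-TZVP the class's median move is small, +0.5 kcal/mol: on a next step of this class computed alike it is the allowance that counts: 1.0 kcal/mol around the barrier at B3LYP-D3(BJ)/def2-SVP with the median added, as in eight of ten or more of these steps. This step's own sum, 24.4 kcal/mol, misses its barrier at ωB97M-V/def2-TZVP by 0.2 kcal/mol: within the allowance.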